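`C[C:9](=[S:3])[O:1][c:2]1ccccc1Oc1ccccc1>>C[C:9]([S:3][c:2]1ccccc1Oc1ccccc1)=[O:1]`

`C[C:9](=[S:3])[O:1][c:2]1ccccc1-c1cccc(C#N)c1>>C[C:9]([S:3][c:2]1ccccc1-c1cccc(C#N)c1)=[O:1]`

The two reactions shown share their class: either one, taken from left to right as drawn, is a 1,3 shift of an aryl group from oxygen to sulfur in O-aryl thiono compounds.

The phenoxy member and the 3-cyanophenyl member share four reacting atoms: the ring carbon C2, the oxygen O1, the sulfur S3 and the carbon C9, which carries a methyl group. On the left-hand side of each reaction, C9 is doubly bonded to S3 and singly bonded to O1, and O1 links C9 to the benzene ring at C2. On the right-hand side of each, S3 links C9 to the ring at C2, and C9 is doubly bonded to O1. The right-hand side has the new bond C2-S3, and C2-O1 is lost. O1-C9 rises to a double bond, and C9-S3 drops to a single bond.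

The one group that is changed stands on the ring carbon next to C2, on both sides of each reaction. There, C2 bears O1 on the left-hand side and S3 on the right-hand side. In the phenoxy member, the neighbouring ring carbon carries a phenoxy group, whose oxygen links it to an unsubstituted phenyl ring. In the 3-cyanophenyl member, the same ring carbon is joined directly by a carbon-carbon bond to a second benzene ring. The cyano group stands further off, on that second ring, meta to the link between the rings.

Which member has the lower, that is the more negative, reaction energy is said only for differences above 1.0 kcal/mol; at neither level is a structure relaxed again: reactants and products stand as optimised at B3LYP-D3(BJ)/def2-SVP; one definition serves both members: right-hand side less left-hand side, taken between the reactant and the product, each at its lowest located minimum; neither the kind of energy nor the medium changes: each number is an electronic reaction energy in the gas phase.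

At B3LYP-D3(BJ)/def2-SVP, -11.9 kcal/mol is computed as the reaction energy of the phenoxy member, -10.0 kcal/mol as that of the 3-cyanophenyl member; the two differ by 1.9 kcal/mol, with the phenoxy member the lower.

At B3LYP-D3(BJ)/def2-TZVP the reaction energy of the phenoxy member is -14.4 kcal/mol and that of the 3-cyanophenyl member -12.4 kcal/mol: a difference of 2.0 kcal/mol, and the phenoxy member lies lower.

Run the 3-cyanophenyl member's reaction forwards and the phenoxy member's backwards, on paper: the energy of that exchange is the 3-cyanophenyl member's reaction energy less the phenoxy member's.

From B3LYP-D3(BJ)/def2-SVP to B3LYP-D3(BJ)/def2-TZVP, -2.5 kcal/mol is the shift of the phenoxy member's reaction energy and -2.4 kcal/mol that of the 3-cyanophenyl member's: the difference goes from +1.9 kcal/mol to +2.0 kcal/mol, a change of 0.1 kcal/mol.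

In this class, where 160 pairs of 145 reactions are counted, this change of level shifts a reaction energy by 2.4 kcal/mol and the difference within a pair by 0.1 kcal/mol, median sizes; in eight pairs out of ten the difference changes by at most 0.4 kcal/mol; of 60 pairs with a lower member at B3LYP-D3(BJ)/def2-SVP, that member is still the lower at B3LYP-D3(BJ)/def2-TZVP in 51, the other one in none, and the call is too close in 9; the pairs counted for the class include this pair.

If a pair is a new one of this class, the difference at B3LYP-D3(BJ)/def2-SVP serves as the estimate at B3LYP-D3(BJ)/def2-TZVP, to within 0.4 kcal/mol eight times out of ten; of the 60 ranked pairs the ranking survives in 51; one reaction energy alone shifts by 2.4 kcal/mol in the median, at least double the 0.1 kcal/mol of a difference; whether either level is right in itself, these counts do not say.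

Held against that rule, this pair's difference changes by 0.1 kcal/mol, within the rule's 0.4 kcal/mol; and the phenoxy member keeps the lower reaction energy from B3LYP-D3(BJ)/def2-SVP to B3LYP-D3(BJ)/def2-TZVP.

How often such an estimate holds was counted on some computed cases of the class; for further cases it may hold less often.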